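Let us stand at the board and read what is drawn, taking our time: `O=C1CC[N+:4](=[CH2:2])[N-:7]1.CC(=O)N(C)C[C:9]#[CH:8]>>CC(=O)N(C)C[C:9]1=[CH:8][CH2:2][N:4]2CCC(=O)[N:7]21`. Look at the left partner, `[CH2:2]=[N+:4]1CCC(=O)[N-:7]1`. It is a five-membered ring with two nitrogens side by side. N4 carries the formal plus charge and, outside the ring, the methylene carbon C2, drawn double to it. N7 carries the formal minus charge, and its other neighbour in the ring is a carbonyl carbon. Behind that carbonyl the ring goes on through two methylene groups back to N4.

Now the right partner, `[CH:8]#[C:9]CN(C)C(C)=O`. C8 is the terminal alkyne carbon and carries one hydrogen. C9 carries a methylene group, and that methylene is bonded to an amide nitrogen that also bears a methyl group and an acetyl group.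

As drawn, from left to right, this step is a 1,3-dipolar cycloaddition of an azomethine imine to an alkyne.

On the right of the arrow stands `CC(=O)N(C)C[C:9]1=[CH:8][CH2:2][N:4]2CCC(=O)[N:7]12`, with two five-membered rings that share a nitrogen-nitrogen bond. Two bonds form: C2-C8 and N7-C9. C2-N4 is drawn double on the left and single on the right, and C8-C9 is drawn triple on the left and double on the right. The carbonyl group next to N7 and the amide side chain on C9 stay as drawn. What is open is how high the climb is, where the transition state lies, and how the two forming bonds share out the change.

We need two conventions on the board. By bond order is meant the Wiberg bond order in the IAO basis. Energies are given in electronic energy at B3LYP-D3(BJ)/def2-SVP in the gas phase and a barrier is counted from the complex of the two partners, unless something else is named.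

Our eyes go to C2 and C8, and to N7 and C9. 24% into the stretch of the path in which the bonds change, the electronic energy at B3LYP-D3(BJ)/def2-SVP in the gas phase stands at 10.3 kcal/mol above the complex of the two partners; C2-C8 is 2.29 Å long (bond order 0.22), N7-C9 is 2.47 Å long (0.14).

Where does the transition state lie? The transition state is reached at 34% of the stretch of the path in which the bonds change. How high does it stand? The calculation finds a barrier of 11.4 kcal/mol in electronic energy above the complex of the two partners at B3LYP-D3(BJ)/def2-SVP in the gas phase. Beside it stands a barrier of 15.2 kcal/mol in electronic energy above the complex of the two partners at ωB97M-V/def2-TZVP//B3LYP-D3(BJ)/def2-SVP in the gas phase.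

How far have the two forming bonds come at that point? Early or late is judged here by the bond orders: on average the two forming bonds have come 28% of their way at the transition state (early under 40%, late over 60%), which makes it early; the place on the way, in per cent of the stretch, is a second measure. Which of C2-C8 and N7-C9 has come further there? At the transition state, N7-C9 is less advanced than C2-C8.

Do C2-C8 and N7-C9 change together or one after the other? Along the path C2-C8 changes before N7-C9. At what place on the path has each of them made half of its change? C2-C8 has made half of its change by 41% of the stretch of the path in which the bonds change, and N7-C9 has made half of its change by 63% of that stretch. Along the path the bonds change in one stage.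

We turn to C2-C8 and N7-C9 again. 99% into the stretch of the path in which the bonds change, the electronic energy at B3LYP-D3(BJ)/def2-SVP in the gas phase stands at 37.8 kcal/mol below the complex of the two partners; C2-C8 is 1.53 Å long (bond order 1.00), N7-C9 is 1.51 Å long (0.97).

The point at 99% of that stretch is not the path's end: its energy stands 16.1 kcal/mol above the minimum at the product end of the path. The step as a whole has a -53.9 kcal/mol reaction energy in electronic energy between the minima at the two ends of the path at B3LYP-D3(BJ)/def2-SVP in the gas phase.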